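Question: what does this step build from its two molecules, and which bonds are new? In `CC(=O)[CH:5]=[N+:9]=[N-:2]`, C5 carries an acetyl group and one hydrogen and is doubly bonded to N9, which bears a formal positive charge and is doubly bonded to the terminal N2, with its formal negative charge. In `C/[N:7]=[CH:8]/CCC#N`, N7 carries a methyl group and is doubly bonded to C8, and C8 carries one hydrogen and a chain of two methylene units ending in a cyano group. The product is `CC(=O)[C@@H:5]1[N:9]=[N:2][N:7](C)[C@H:8]1CCC#N`. As drawn, from left to right, this step is a 1,3-dipolar cycloaddition of a diazo compound to an imine. Answer: the product is one molecule built on a five-membered ring of C5, N9, N2, N7 and C8. Two bonds form: C5-C8 joins the two carbons, and N2-N7 joins the terminal nitrogen of the diazo compound to the imine nitrogen. C5-N9 drops to a single bond, and C8-N7 drops to a single bond. The formal charges on N9 and N2 are absent from the product. In the ring, C5 bears the acetyl group and one hydrogen, C8 bears the cyano-ended chain and one hydrogen, and N7 bears the methyl group. C5 and C8 are both stereocentres, each with the configuration drawn.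

Electronic energies in the gas phase are used throughout; both levels are run on one set of geometries, from B3LYP-D3(BJ)/def2-SVP; reaction energies are differences between the separate, relaxed molecules of the two sides. From M06-2X/def2-TZVP to ωB97M-V/def2-TZVP this step's reaction energy goes from -16.7 kcal/mol to -20.8 kcal/mol: a shift of -4.1 kcal/mol. In this class, with 68 steps counted, shifts run from -4.2 kcal/mol to -2.9 kcal/mol in eight cases of ten, with a median of -3.7 kcal/mol; this step is among those counted and lies inside that span. With a further step of this class in hand, the estimate of the reaction energy at ωB97M-V/def2-TZVP is the value at M06-2X/def2-TZVP less 3.7 kcal/mol, allowing 0.8 kcal/mol, that span's farthest reach from its median; the margin is on the shift between the two levels alone, not on how accurate either level is. Applied to this step, the rule turns -16.7 kcal/mol into -20.4 kcal/mol (less 3.7 kcal/mol); the calculation at ωB97M-V/def2-TZVP has -20.8 kcal/mol; the difference, 0.4 kcal/mol, is inside the margin.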